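At the reactant end of the path stand two separate molecules, and the reaction as drawn is `CC(=O)[N-:1]/[N+:5](C)=[N:9]/C(F)F.N#CC[C:6]#[CH:2]>>CC(=O)[N:1]1[N:5](C)[N:9](C(F)F)[C:6](CC#N)=[CH:2]1`. The step drawn here, read from left to right, is a 1,3-dipolar cycloaddition of an azimine to an alkyne.

One partner is an open chain of three nitrogen atoms, N1, N5 and N9. N1 bears the acetyl group and a formal negative charge; N5 bears a methyl group and a formal positive charge; N9 bears the difluoromethyl group and is joined to N5 by a double bond as drawn. The other partner is a terminal alkyne: C2 carries the hydrogen, C6 carries the cyanomethyl group, and C6-C2 is drawn as a triple bond.

Two bonds form in this step, N9-C6 and N1-C2, and each joins one end of the nitrogen chain to one carbon of the triple bond. The drawn product holds a five-membered ring of N1, N5, N9, C6 and C2, with the methyl group still on N5, the acetyl group on N1 and the difluoromethyl group on N9. N9-N5 drops to a single bond, and C6-C2 is drawn there as a double bond. All of this can be read from the drawing. The calculation has to supply the rest: where the transition state stands, how high it is, and how the two new bonds share the path.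

For the energies below, unless the sentence names something else, read every energy as electronic energy at B3LYP-D3(BJ)/def2-SVP in the gas phase and every barrier as measured from the complex of the two partners. For the bonds, bond orders are Wiberg bond orders in the IAO basis.

The distances to watch are N9-C6, between one end of the chain and the inner alkyne carbon, and N1-C2, between the other end and the terminal carbon. 24% of the way along the stretch of the path in which the bonds change, the electronic energy at B3LYP-D3(BJ)/def2-SVP in the gas phase lies 12.7 kcal/mol above the complex of the two partners; N9-C6 measures 2.38 Å (bond order 0.14), N1-C2 measures 2.38 Å (0.14).

Where along the path does the transition state lie? The transition state comes at 43% of the stretch of the path in which the bonds change. At the transition state the two forming bonds stand, on average, at 31% of their change in bond order; under 40% counts as early and over 60% as late, so it is early; the per cent of the stretch measures something else, the place on the way. The calculation assigns this saddle point a barrier that comes to 15.6 kcal/mol in electronic energy above the complex of the two partners at B3LYP-D3(BJ)/def2-SVP in the gas phase. Beside it stands a barrier that comes to 19.7 kcal/mol in electronic energy above the complex of the two partners at ωB97M-V/def2-TZVP//B3LYP-D3(BJ)/def2-SVP in the gas phase. At the saddle point the reacting atoms form a ring of five atoms: N1, N5, N9, C6 and C2.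

Do N9-C6 and N1-C2 change together, or does one of them come ahead of the other? Along the path N9-C6 and N1-C2 change together. At the transition state, N9-C6 and N1-C2 are about equally far along. Along the path the bonds change in one stage.

The atoms to look at next are again N9 with C6 and N1 with C2. 49% of the way along the stretch of the path in which the bonds change, the electronic energy at B3LYP-D3(BJ)/def2-SVP in the gas phase lies 15.1 kcal/mol above the complex of the two partners; N9-C6 measures 2.11 Å (bond order 0.40), N1-C2 measures 2.06 Å (0.42). At 49% of that stretch the path is not yet at its end: the energy there lies 72.5 kcal/mol above the minimum at the product end of the path. The step as drawn comes with a -57.4 kcal/mol reaction energy in electronic energy between the minima at the two ends of the path at B3LYP-D3(BJ)/def2-SVP in the gas phase.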